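A: The bonds to make and break stand in `C1COC([C:8]([S:1][CH2:7][CH:2]=[CH2:9])=[CH2:5])O1>>C1COC([C:8](=[S:1])[CH2:5][CH2:9][CH:2]=[CH2:7])O1`: C5-C9 has to form and S1-C7 has to break.

B: Where do those atoms sit in the reactant?

A: S1 links two carbons. On one side stands C8, which carries the dioxolane ring and is joined by a double bond to a methylene end, C5. On the other side stands C7, the methylene of an allyl group, whose chain runs on to C2 and ends at C9, with C2-C9 drawn as a double bond.

B: So the two methylene ends, C5 and C9, are the atoms that meet?

A: Yes. Count along the chain from C5: C8, S1, C7, C2, C9. That is six atoms, and the new bond joins the two ends of the chain.

B: What becomes of the double bonds?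

A: C5-C8 drops to a single bond and C2-C9 drops to a single bond. C8-S1 rises to a double bond and C7-C2 rises to a double bond.

B: Then what does the product look like?

A: S1 is bound to C8 alone, as a thioketone. C8 carries C5, and the chain runs through C9 to C2 and ends at C7, which is a new terminal methylene. The allyl unit has changed its point of attachment: C9, the free end in the reactant, is joined to carbon, and C7, once bound to sulfur, is the free end. Every hydrogen stays on its carbon, and the whole change is a thio-Claisen rearrangement.

B: And the dioxolane ring?

A: Its five atoms stand on C8 in reactant and product, and none of its bonds changes.

B: What do the reacting atoms make on the way across?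

A: In the calculation, S1, C8, C5, C9, C2 and C7 form a ring of six atoms at the saddle point, and the ring has a boat shape.

B: How high is that saddle point?

A: Energies are electronic, at B3LYP-D3(BJ)/def2-SVP; the barrier is counted from the minimum at the reactant end of the path; each number in a solvent rests on single points at the gas-phase geometries and is set against the gas phase; 0.5 kcal/mol or less counts as about the same. The calculation gives the step a barrier of 21.6 kcal/mol in the gas phase.

B: With the conductor-like model, acetonitrile lowers the barrier by 0.6 kcal/mol; toluene lowers it by 0.3 kcal/mol: the second counts as about the same as in the gas phase.

A: With SMD, acetonitrile lowers the barrier by 1.0 kcal/mol; toluene lowers it by 0.7 kcal/mol.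

B: For each solvent the two continuum models, the conductor-like one and SMD, give barriers within 0.5 kcal/mol of each other.

A: By charge is meant the IAO charge.

B: The labelled atoms are S1, C8 and C5 of the sulfur-bearing vinyl unit and C7, C2 and C9 of the allyl group, and at them C5-C9 forms, S1-C7 breaks, C8-S1 rises to a double bond, C7-C2 rises to a double bond, C5-C8 drops to a single bond and C2-C9 drops to a single bond.

A: Signs aside, the labelled atoms bear 0.19 e less charge at the transition state than at the reactant end of the path. In every 100 steps computed alike whose labelled atoms bear over 0.10 e less charge, signs aside, at the transition state, acetonitrile in the conductor-like model lowers the barrier in 31, raises it in 32 and leaves it about the same in 37: this step belongs to the 31 with the lower barrier; in SMD acetonitrile lowers this step's barrier. With the geometries unchanged, a better level, ωB97M-V/def2-TZVP, gives this step a gas-phase barrier of 29.8 kcal/mol.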